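`CC[C:4](=[CH2:7])[CH:2]=[O:9].C1C[CH:1]=[CH:5]O1>>CC[C:4]1=[CH:2][O:9][C@@H:1]2CCO[C@@H:5]2[CH2:7]1`

`Cl[C:4](=[CH2:7])[CH:2]=[O:9].C1C[CH:1]=[CH:5]O1>>Cl[C:4]1=[CH:2][O:9][C@@H:1]2CCO[C@@H:5]2[CH2:7]1`

As drawn, from left to right, either reaction is a hetero-Diels-Alder reaction of a heterodiene with an alkene.

One group separates the two drawings: the ethyl member carries an ethyl group on C4, the chloro member a chlorine atom on that same carbon. All other atoms are alike in the two reactions. The molecule bearing that group is an unsaturated aldehyde: C4 holds a terminal methylene carbon, C7, by a double bond and the aldehyde carbon, C2, by a single bond, and C2 is double-bonded to the oxygen O9. This four-atom chain, C7, C4, C2 and O9, is the heterodiene. The alkene is the same molecule in both members, a dihydrofuran, a five-membered ring with its double bond between C1 and C5; C5 is attached to the ring oxygen. Two bonds form, C7-C5 and O9-C1, and none breaks outright. C7-C4 drops to a single bond, C2-O9 drops to a single bond, C5-C1 drops to a single bond, and C4-C2 rises to a double bond. C4 itself forms no new bond: the varied group sits on an inner carbon of the chain, next to C7, which does form one. Each product holds a new six-membered ring of O9, C2, C4, C7, C5 and C1, fused to the original five-membered ring along C5-C1, with the ethyl group or the chlorine atom on the double-bonded C4.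

The geometries come from B3LYP-D3(BJ)/def2-SVP for both kinds of energy, the harmonic frequencies from the same level; for either member a barrier is the height above the separated molecules; the barriers are told at B3LYP-D3(BJ)/def2-SVP, in the gas phase, all of them; two barriers that lie 1.0 kcal/mol or less apart count as too close to call; for the free energies every molecule counts as an ideal gas at 1 atm and 298.15 K; the free energy, unlike the electronic energy, counts that two separate molecules give up free motion to reach one saddle point.

The ethyl member comes to a barrier of 20.9 kcal/mol in electronic energy, the chloro member to one of 17.0 kcal/mol: the two lie 3.9 kcal/mol apart, and the chloro member has the lower barrier.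

For the ethyl member the barrier in free energy is 35.6 kcal/mol, for the chloro member it is 32.0 kcal/mol, a gap of 3.6 kcal/mol with the chloro member as the lower.

Between electronic energy and free energy the two barriers move by +14.7 kcal/mol (the ethyl member) and +15.0 kcal/mol (the chloro member); the gap between the two, counted as the chloro member's barrier less the ethyl member's, changes from -3.9 kcal/mol to -3.6 kcal/mol, by 0.3 kcal/mol.

With 110 pairs of 138 reactions of this class counted, barriers move by 14.5 kcal/mol in the median, gaps by 0.2 kcal/mol, each taken without its sign; in eight of ten pairs the gap moves by 0.4 kcal/mol at most; 65 of the pairs have a gap that is called in electronic energy: in free energy the order is kept in 64 of these, turned round in none and too close to call in 1; the count holds this pair too.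

For a further pair of this class, the gap in free energy is estimated as the gap in electronic energy, plus or minus 0.4 kcal/mol in eight cases of ten; the barriers themselves move at least twice as far: 14.5 kcal/mol in the median against 0.2 kcal/mol; these numbers leave aside how near the harmonic treatment comes to the truth.

With 0.3 kcal/mol, the move of this pair's gap lies within the 0.4 kcal/mol that eight of ten keep; the pair's order holds: the chloro member has the lower barrier in electronic energy and in free energy.

How often such an estimate holds was counted on some computed cases of the class; for further cases it may hold less often.

With the geometries unchanged, a better level, ωB97M-V/def2-TZVP, gives electronic barriers of 28.4 kcal/mol for the ethyl member and 24.2 kcal/mol for the chloro member.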